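What happens at the transition state of this step, and how close can somebody come who sees only the structures?

Start with what the forecaster could see: the two structures, the bonds that change, the level, the medium and the question asked. It could see no number of the calculation. You have the same view of the structures, so here is the step as drawn: `C[C:1](=[CH2:4])[CH:8]=[O:9].CCO[CH:3]=[CH2:2]>>CCO[C@@H:3]1[O:9][CH:8]=[C:1](C)[CH2:4][CH2:2]1`. The step drawn here, read from left to right, is a hetero-Diels-Alder reaction of a heterodiene with an alkene. Partner A is `[CH2:4]=[C:1](C)[CH:8]=[O:9]`, which bears C1, C4, C8 and O9, and partner B is `[CH2:2]=[CH:3]OCC`, which bears C2 and C3.

Read the drawing slowly. C4, C1, C8 and O9 form the chain of partner A, with the methyl group on C1. C2 and C3 are the two alkene carbons of partner B, with the ethoxy group on C3. Two bonds form, C4-C2 and O9-C3, and they close a six-membered ring in the product. In the same step C1-C8 rises to a double bond. C4-C1 drops to a single bond, C8-O9 drops to a single bond, and C2-C3 drops to a single bond. The product keeps the methyl group on C1 and the ethoxy group on C3.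

Now follow the forecaster's thinking. The forecaster reasoned that the ethoxy group on C3 would make C2 the nucleophilic end of partner B. It reasoned that C2 should attack the electrophilic end of partner A at C4. The forecaster expected O9 to reach toward C3 and expected the ethoxy lone pair to support that carbon. The forecaster concluded that C4-C2 would be the bond in front and that O9-C3 would still be long. It guessed a length for each of the two. The forecaster reasoned that both new bonds would still be away from their final lengths, and it concluded that the transition state would be early. The forecaster assumed that no catalyst would lower the barrier from the weakly bound complex, and it guessed one figure for that climb.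

Turn now to the calculation, and take the new bonds one at a time. The optimised saddle point has C4-C2 at 2.00 Å at the transition state. The forecast of 2.10 Å for C4-C2 came out 0.10 Å too long, which counts as a hit. On the oxygen side the structure has O9-C3 at 2.41 Å. The forecast of 2.60 Å for O9-C3 came out 0.19 Å too long. For comparison, the finished ring has C4-C2 at 1.53 Å at the product end of the path and O9-C3 at 1.42 Å.

Lengths alone leave open how far each bond has come, and bond orders speak to that. Charges are IAO charges and bond orders are Wiberg bond orders in the IAO basis, at B3LYP-D3(BJ)/def2-SVP. The saddle point carries a C4-C2 bond order of 0.50 at the transition state and an O9-C3 bond order of 0.17. C4-C2 stands at 50% of its change in bond order, and O9-C3 stands at 18% of its change in bond order. On average the two forming bonds stand at 34% of their change in bond order. The blind forecast that the transition state would be early holds: this is an early transition state. Inside partner A the same structure has a C1-C8 bond order of 1.31 at the transition state, a C4-C1 bond order of 1.37 and a C8-O9 bond order of 1.56. Partner B shows a C2-C3 bond order of 1.41.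

Next come the orbitals of the two molecules. Partner B has the HOMO of partner B at -6.1 eV at B3LYP-D3(BJ)/def2-SVP, and partner A has the LUMO of partner A at -1.8 eV at B3LYP-D3(BJ)/def2-SVP. Set the two pairings side by side: the gap from the HOMO of partner B to the LUMO of partner A at B3LYP-D3(BJ)/def2-SVP, 4.3 eV, is smaller than the gap from the HOMO of partner A to the LUMO of partner B at B3LYP-D3(BJ)/def2-SVP, 7.9 eV. Partner A has taken up 0.27 e of charge at the transition state, and partner B has given up 0.27 e of charge at the transition state.

Energies are the last part of the answer, and unless something else is named, an energy here is an electronic energy at ωB97M-V/def2-TZVP on geometries from B3LYP-D3(BJ)/def2-SVP in the gas phase and a barrier is counted from the complex of the two partners. What does it cost to bend each partner into its shape at the saddle point? The electronic distortion energy of partner A at B3LYP-D3(BJ)/def2-SVP in the gas phase, 19.3 kcal/mol, is larger than that of partner B, 10.6 kcal/mol. Against that cost stands an electronic interaction energy of -15.8 kcal/mol between the two distorted partners at the transition state at B3LYP-D3(BJ)/def2-SVP in the gas phase. The 19.3 kcal/mol of electronic energy to distort partner A, the 10.6 kcal/mol of electronic energy to distort partner B and the electronic interaction energy of -15.8 kcal/mol between them add up to the barrier of 14.1 kcal/mol in electronic energy above the separated molecules at B3LYP-D3(BJ)/def2-SVP in the gas phase.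

The step as a whole comes with a reaction energy that comes to -32.9 kcal/mol in electronic energy between the minima at the two ends of the path at ωB97M-V/def2-TZVP//B3LYP-D3(BJ)/def2-SVP in the gas phase. The remaining question is the climb from the complex, and for it the calculation gives a barrier that comes to 21.1 kcal/mol in electronic energy above the complex of the two partners at ωB97M-V/def2-TZVP//B3LYP-D3(BJ)/def2-SVP in the gas phase. The blind forecast of 20.5 kcal/mol for the barrier in electronic energy above the complex of the two partners at ωB97M-V/def2-TZVP//B3LYP-D3(BJ)/def2-SVP in the gas phase came out 0.6 kcal/mol too low, which counts as a hit. This step's numbers are for its exo transition state.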